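We begin at the reactant end of the path, with both molecules exactly as drawn: `c1coc([Se:9]c2ncco2)n1.CC(C)[C:3](=[O:4])[O:1][OH:5]>>c1coc([Se:9](c2ncco2)=[O:5])n1.CC(C)[C:3]([OH:4])=[O:1]`. On the left you see `c1coc([Se:9]c2ncco2)n1`. Se9 is the atom to watch in it: it carries two five-membered rings, and each ring is joined to Se9 through the carbon that stands between the ring oxygen and the ring nitrogen. Next to it you see `CC(C)[C:3](=[O:4])[O:1][OH:5]`. Read its reacting end along the chain of atoms: C3 carries O4 by a double bond and O1 by a single bond, O1 is joined to O5, and O5 carries H5. As drawn, from left to right, this step is an oxidation of a selenide to the selenoxide by a peracid.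

Now compare the two sides of the drawing, atom by atom. Take O5 across the arrow: it ends on Se9, so Se9-O5 forms and O5-O1 breaks. Take H5 across: it ends on O4, so H5-O4 forms and O5-H5 breaks. That makes two bonds that form and two that break. Around C3, the right side shows O1 as the doubly bonded oxygen and O4 carrying the hydrogen, so O1-C3 rises to a double bond and C3-O4 drops to a single bond.

You need two conventions for what comes next. Bond orders are Wiberg bond orders in the IAO basis. Unless something else is named, an energy here is an electronic energy at B3LYP-D3(BJ)/def2-SVP in the gas phase and a barrier is counted from the complex of the two partners.

Now walk along the path, and keep your eye on Se9-O5 and O5-O1, with O5-H5 and H5-O4 beside them. 3% of the way along the stretch of the path in which the bonds change, the electronic energy at B3LYP-D3(BJ)/def2-SVP in the gas phase lies 12.3 kcal/mol above the complex of the two partners; Se9-O5 measures 2.60 Å (bond order 0.07), H5-O4 measures 1.74 Å (0.10), O5-H5 measures 0.99 Å (0.75), O5-O1 measures 1.46 Å (0.91).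

Where does the transition state lie? The transition state is reached at 51% of the stretch of the path in which the bonds change. How far have the bond changes come there? Judged by how far the bond changes have come at the transition state, 31% on average (under 40% early, over 60% late), the transition state is early; the per cent of the stretch says where it lies on the way, which is another measure. And how high is the climb? The calculation gives a barrier of 21.7 kcal/mol at B3LYP-D3(BJ)/def2-SVP in the gas phase, in electronic energy, above the complex of the two partners. Beside it stands a barrier of 29.1 kcal/mol at ωB97M-V/def2-TZVP//B3LYP-D3(BJ)/def2-SVP in the gas phase, in electronic energy, above the complex of the two partners.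

Look at Se9-O5 and O5-O1 once more, then at O5-H5 and H5-O4. 50% of the way along the stretch of the path in which the bonds change, the electronic energy at B3LYP-D3(BJ)/def2-SVP in the gas phase lies 21.7 kcal/mol above the complex of the two partners; Se9-O5 measures 2.15 Å (bond order 0.47), H5-O4 measures 1.61 Å (0.16), O5-H5 measures 1.02 Å (0.70), O5-O1 measures 1.88 Å (0.46).

The point at 50% of that stretch is not the path's end: its energy stands 45.5 kcal/mol above the minimum at the product end of the path. For the whole step you get a -23.8 kcal/mol reaction energy at B3LYP-D3(BJ)/def2-SVP in the gas phase, in electronic energy, between the minima at the two ends of the path.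

Do the bonds change together or one after the other? Along the path O5-O1 changes before O5-H5, and along the path H5-O4 lags behind Se9-O5. For H5, along the path H5-O4 and O5-H5 change together. Along the path the bonds change in one stage.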